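Start with the reactant, `CC(=O)[C:4]1=[CH:1][CH:9]=[CH:7][C@H:3]1[Si:8](C)(C)C`, and read the drawing with me. Its ring has five members, all of them carbon. C3 is the one saturated ring atom: it carries a hydrogen and, through Si8, the trimethylsilyl group. Which groups sit next door? C4, one neighbour of C3, carries the acetyl group, and C7, the other neighbour, carries only a hydrogen. The ring double bonds are drawn between C1 and C4 and between C7 and C9.

Now put the two ends of the step side by side: `CC(=O)[C:4]1=[CH:1][CH:9]=[CH:7][C@H:3]1[Si:8](C)(C)C>>CC(=O)[C:4]1=[CH:3][C@H:7]([Si:8](C)(C)C)[CH:9]=[CH:1]1`. What has to change? Si8-C3 breaks and Si8-C7 forms, which moves the silyl group onto C7. The ring bonds answer in turn: C3-C4 rises to a double bond, C9-C1 rises to a double bond, C7-C9 drops to a single bond and C1-C4 drops to a single bond.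

The step drawn here, read from left to right, is a [1,5]-sigmatropic shift of a silyl group around a cyclopentadiene ring.

Two questions are open for you. How high is the barrier? And what becomes of that number when you change the kind of energy you quote?

Let us fix our convention: unless something else is named, an energy here is an electronic energy at ωB97M-V/def2-TZVP on geometries from B3LYP-D3(BJ)/def2-SVP in the gas phase, and a barrier is counted from the reactant at its lowest located minimum. For this shift, the calculation arrives at a barrier in electronic energy above the reactant at its lowest located minimum at ωB97M-V/def2-TZVP//B3LYP-D3(BJ)/def2-SVP in the gas phase that comes to 12.1 kcal/mol.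

What comes next on the way from bare electronic energy? Zero-point energy is the vibrational energy that every molecule keeps even at absolute zero. With that term included, you have a barrier in electronic energy with zero-point energy above the reactant at its lowest located minimum at ωB97M-V/def2-TZVP//B3LYP-D3(BJ)/def2-SVP in the gas phase that comes to 11.9 kcal/mol.

And enthalpy? For the same saddle point you find a barrier in enthalpy above the reactant at its lowest located minimum at ωB97M-V/def2-TZVP//B3LYP-D3(BJ)/def2-SVP in the gas phase that comes to 11.5 kcal/mol.

Now free energy, the number many of you will want to quote. The computed step has a barrier in free energy (harmonic, 1 atm) above the reactant at its lowest located minimum at ωB97M-V/def2-TZVP//B3LYP-D3(BJ)/def2-SVP in the gas phase that comes to 12.6 kcal/mol.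

What about the treatment of the low modes? Handled the other way, they give a barrier in free energy (low modes after Grimme, 1 atm) above the reactant at its lowest located minimum at ωB97M-V/def2-TZVP//B3LYP-D3(BJ)/def2-SVP in the gas phase that comes to 12.5 kcal/mol.

Last comes the standard state, taken for each treatment in turn. The harmonic treatment gives a barrier in free energy (harmonic, 1 M) above the reactant at its lowest located minimum at ωB97M-V/def2-TZVP//B3LYP-D3(BJ)/def2-SVP in the gas phase that comes to 12.6 kcal/mol. The treatment after Grimme gives a barrier in free energy (low modes after Grimme, 1 M) above the reactant at its lowest located minimum at ωB97M-V/def2-TZVP//B3LYP-D3(BJ)/def2-SVP in the gas phase that comes to 12.5 kcal/mol.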